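`C/[CH:6]=[N:9]/O.[H]/N=[CH:3]/[NH:5]C>>[H]/N=[CH:3]/[CH:6](C)[N:9](O)[NH:5]C`

Of the two nitrogen atoms of the amidine, is it the one with the methyl group that stands at its most positive at the transition state, of the three places on the path?

The first molecule, `C/[CH:6]=[N:9]/O`, is an oxime with a methyl group on its carbon. The second, `[H]/N=[CH:3]/[NH:5]C`, is an amidine with an imine end and a methylamino end. The product is `[H]/N=[CH:3]/[CH:6](C)[N:9](O)[NH:5]C`. C3-C6 forms, N5-N9 forms and N5-C3 breaks, through a ring of four atoms. For the oxime and the amidine, the reactant end of the path is one complex in which the two partners lie side by side.

Atom by atom, the IAO charge, at B3LYP-D3(BJ)/def2-SVP, in e at the reactant end of the path, then at the transition state, then at the product end: C3 0.13, 0.11, 0.03; N5 -0.32, -0.17, -0.28; N9 -0.12, -0.04, -0.02; C6 0.03, -0.06, 0.00.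

N5 is the nitrogen of the methylamino group, tied to the amidine carbon at the start and to the hydroxyl-bearing nitrogen at the finish, and N5 is more positive at the transition state than at either end of the path: by 0.15 e than at the reactant end, by 0.11 e than at the product end. Between the oxime and the amidine as whole molecules, neither partner's net charge reaches 0.05 e at the transition state.

Once more in the order reactant end of the path, transition state, product end, the bonds that change have these Wiberg orders (IAO basis, at B3LYP-D3(BJ)/def2-SVP): C3-C6 0.00, 0.79, 0.98; N5-N9 0.00, 0.60, 1.07; N5-C3 1.21, 0.79, 0.00; C6-N9 1.87, 1.02, 0.96.

C3 is the central carbon of the amidine and C6 the carbon of the oxime that holds the methyl group; at the transition state C3-C6, which forms, has gone through 80% of its change in bond order, the most among the bonds that form or break, and N5-C3, which breaks, through 35%, the least. Over the bonds that form or break (C3-C6, N5-N9 and N5-C3), and not over those that only change their order, the synchronicity at the transition state comes to 0.80; at 1 all of them would have gone through the same share of their change in bond order.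

Added up over the changing bonds that end at one atom, the Wiberg orders at the reactant end of the path, at the transition state and at the product end come to: N5 (N5-N9 and N5-C3): 1.21, 1.39, 1.07, highest at the transition state. Where a labelled nitrogen or oxygen atom with two or more changing bonds is more positive at the transition state than at either end of the path, the sum of these bonds' orders is highest at the transition state, by 0.10 or more against both ends, in 97 of every 100 such atoms in the steps computed for this set as this one was, neither highest nor lowest by that much in 2, and lowest in 1; N5 belongs to the 97 with the highest sum at the transition state.

For this insertion of the oxime carbon and nitrogen into the bond between the amidine carbon and the methylamino group, the calculation gives a barrier of 82.2 kcal/mol in electronic energy above the separated molecules at ωB97M-V/def2-TZVP//B3LYP-D3(BJ)/def2-SVP in the gas phase.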